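The reactant `C[CH:9](O)[C:4]1=[N:3]C=C(N)C1` is a five-membered ring holding one nitrogen. C4 is a ring carbon, drawn with a double bond to N3, and it bears the side chain through C9. C9 itself carries a methyl group, a hydroxyl group and one hydrogen. On the other side of C4 lies a ring methylene group, and beyond it the ring carbon with the amino group.

What has to happen to reach `C[CH:9](O)[N+:3]1=[C-:4]CC(N)=C1`? The side chain leaves C4 and lands on the neighbouring ring atom. C9-C4 breaks and C9-N3 forms, so C9 shifts from one end of the C4-N3 double bond to the other. In the product as drawn, N3 has a formal positive charge and C4, now with only two neighbours, a formal negative one. The ring keeps its five atoms, and the methyl and hydroxyl groups stay on C9.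

How are the energies of this shift counted? The saddle point and the minima on both sides were optimised at B3LYP-D3(BJ)/def2-SVP, and every other level enters as a single point on those structures. As a convention, unless something else is named, an energy here is an electronic energy at B3LYP-D3(BJ)/def2-SVP in the gas phase, and a barrier is counted from the minimum at the reactant end of the path.

How high is the saddle point above the reactant, and what does each level make of it? For this migration of C9, with the saddle point and the minima on both sides kept as optimised at B3LYP-D3(BJ)/def2-SVP, the barrier in electronic energy above the minimum at the reactant end of the path in the gas phase comes to 88.3 kcal/mol at B3LYP-D3(BJ)/def2-SVP, 88.7 kcal/mol at B3LYP/def2-SVP, 87.5 kcal/mol at M06-2X/def2-TZVP and 86.7 kcal/mol at ωB97M-V/def2-TZVP.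

What separates the two ends of the path? At the geometry's own level the calculation finds a reaction energy in electronic energy between the minima at the two ends of the path at B3LYP-D3(BJ)/def2-SVP in the gas phase that comes to 30.7 kcal/mol. Leaving out the dispersion term yields a reaction energy in electronic energy between the minima at the two ends of the path at B3LYP/def2-SVP//B3LYP-D3(BJ)/def2-SVP in the gas phase that comes to 31.0 kcal/mol. The third level in the series has a reaction energy in electronic energy between the minima at the two ends of the path at M06-2X/def2-TZVP//B3LYP-D3(BJ)/def2-SVP in the gas phase that comes to 31.4 kcal/mol. The fourth has a reaction energy in electronic energy between the minima at the two ends of the path at ωB97M-V/def2-TZVP//B3LYP-D3(BJ)/def2-SVP in the gas phase that comes to 30.9 kcal/mol.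

What does the dispersion term contribute to the barrier? For this saddle point, at B3LYP-D3(BJ)/def2-SVP, in electronic energy, the D3(BJ) dispersion term moves the barrier, counted from the minimum at the reactant end of the path, by 0.4 kcal/mol, which counts as about the same.

How do the two remaining levels stand against the level of the geometry? Taking them in the same order, set against B3LYP-D3(BJ)/def2-SVP, M06-2X/def2-TZVP//B3LYP-D3(BJ)/def2-SVP moves the barrier, counted from the minimum at the reactant end of the path, by 0.8 kcal/mol, which counts as about the same, both in electronic energy in the gas phase. Finally, set against B3LYP-D3(BJ)/def2-SVP, ωB97M-V/def2-TZVP//B3LYP-D3(BJ)/def2-SVP lowers the barrier, counted from the minimum at the reactant end of the path, by 1.6 kcal/mol, both in electronic energy in the gas phase.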